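Student: How high is the barrier of this step, `CS(=O)(=O)[N:5]=[N+:6]=[N-:8].C[C:7]#[C:2]C(F)F>>CS(=O)(=O)[n:5]1[n:6][n:8][c:2](C(F)F)[c:7]1C`, when I keep seeing several numbers for one saddle point?

Tutor: Start with the bonds. N5-C7 forms and N8-C2 forms, and the drawing shows nothing that breaks: N6-N8 and C7-C2 both stay in the product ring. N5 carries the methanesulfonyl group, C7 the methyl group and C2 the difluoromethyl group. The ring drawn in the product has five atoms. The step drawn here, read from left to right, is a 1,3-dipolar cycloaddition of an azide to an alkyne.

Two things are open. How high does the saddle point stand over the complex of the two partners? And how does that figure move as we change the kind of energy we quote?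

Before any figure, we fix the convention: here the level is ωB97M-V/def2-TZVP//B3LYP-D3(BJ)/def2-SVP in the gas phase, energies are told in electronic energy and a barrier is measured from the complex of the two partners, save where something else is named. On that footing the calculation finds a barrier that comes to 23.5 kcal/mol in electronic energy above the complex of the two partners at ωB97M-V/def2-TZVP//B3LYP-D3(BJ)/def2-SVP in the gas phase. That is our starting point, and each further kind of energy looks at the same saddle point through another quantity.

Take zero-point energy next: the step shows a barrier that comes to 23.5 kcal/mol in electronic energy with zero-point energy above the complex of the two partners at ωB97M-V/def2-TZVP//B3LYP-D3(BJ)/def2-SVP in the gas phase. Enthalpy brings a barrier that comes to 22.6 kcal/mol in enthalpy above the complex of the two partners at ωB97M-V/def2-TZVP//B3LYP-D3(BJ)/def2-SVP in the gas phase.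

The free energy of activation is the free-energy difference between the transition state and the starting complex at a given temperature and standard state, the quantity that enters the rate of the step. With the harmonic treatment, this step has a barrier that comes to 26.7 kcal/mol in free energy (harmonic, 1 atm) above the complex of the two partners at ωB97M-V/def2-TZVP//B3LYP-D3(BJ)/def2-SVP in the gas phase. Seen as a shift, the barrier, counted from the complex of the two partners, rises by 3.2 kcal/mol when free energy (harmonic, 1 atm) takes the place of electronic energy at B3LYP-D3(BJ)/def2-SVP in the gas phase.

The low modes can be handled another way, and then the calculation has a barrier that comes to 25.3 kcal/mol in free energy (low modes after Grimme, 1 atm) above the complex of the two partners at ωB97M-V/def2-TZVP//B3LYP-D3(BJ)/def2-SVP in the gas phase. As a shift, the barrier, counted from the complex of the two partners, rises by 1.8 kcal/mol when free energy (low modes after Grimme, 1 atm) takes the place of electronic energy at B3LYP-D3(BJ)/def2-SVP in the gas phase.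

The standard state is the last thing to vary: the harmonic treatment has a barrier that comes to 26.7 kcal/mol in free energy (harmonic, 1 M) above the complex of the two partners at ωB97M-V/def2-TZVP//B3LYP-D3(BJ)/def2-SVP in the gas phase, and the low-mode treatment has a barrier that comes to 25.3 kcal/mol in free energy (low modes after Grimme, 1 M) above the complex of the two partners at ωB97M-V/def2-TZVP//B3LYP-D3(BJ)/def2-SVP in the gas phase.

And where does the step lead? The path shows a reaction energy of -62.6 kcal/mol in electronic energy between the minima at the two ends of the path at B3LYP-D3(BJ)/def2-SVP in the gas phase. The step has a reaction energy of -63.1 kcal/mol in electronic energy between the minima at the two ends of the path at ωB97M-V/def2-TZVP//B3LYP-D3(BJ)/def2-SVP in the gas phase.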